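Ring first, and for that I need the reaction in front of me: `[CH2:3]=[N+:5]=[N-:8].CCO[C:6](C)=[CH2:1]>>CCO[C@:6]1(C)[N:8]=[N:5][CH2:3][CH2:1]1`. At the saddle point the reacting atoms form a ring of five atoms, and going round it gives C3, N5, N8, C6, C1 and back to C3.

Now, who is who. The left-hand partner is diazomethane: C3 is the methylene carbon, N5 the central nitrogen with the formal plus, N8 the terminal nitrogen with the formal minus. C3-N5 is drawn double, and N5-N8 is drawn double too. The right-hand partner is an alkene: C1 is a methylene end, and C6 carries a methyl group and an ethoxy group, the latter joined through its oxygen. C1-C6 is the double bond.

Read across the arrow. The two ends of the diazo unit, C3 and N8, each find a carbon of the alkene. C3-C1 forms, joining methylene to methylene. N8-C6 forms, putting the terminal nitrogen on the carbon with the methyl and ethoxy groups. C3-N5 drops to a single bond, and C1-C6 drops to a single bond. N5-N8 is double in both drawings, and the drawn product carries no formal charges. All of this belongs to one step, from the two partners straight to the product.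

What comes out is a closed ring holding C3, N5, N8, C6 and C1, with two methylene groups side by side at C3 and C1. C6 now has four different neighbours: the ethoxy oxygen, the methyl carbon, N8 and C1. That makes it a stereocentre in the drawn product. The ethoxy and methyl groups keep their own bonds throughout.

How high is the barrier for this step?

No structure was relaxed in a solvent: each number there rests on single points at the gas-phase geometries and is set against the gas phase; energies are electronic, at B3LYP-D3(BJ)/def2-SVP, the barrier counted from the complex of the two partners; 0.5 kcal/mol or less counts as about the same. The calculation gives the step a barrier of 21.2 kcal/mol in the gas phase. The conductor-like model lowers the barrier by 0.2 kcal/mol in acetonitrile and lowers it by 0.1 kcal/mol in toluene: both count as about the same as in the gas phase. SMD lowers the barrier by 0.8 kcal/mol in acetonitrile and lowers it by 0.8 kcal/mol in toluene. The two continuum models part most for toluene: SMD gives a barrier 0.7 kcal/mol lower than the conductor-like model. Charges are IAO charges. The labelled atoms, as drawn, are the diazomethane carbon C3, its nitrogens N5 and N8, and the alkene carbons C1 and C6: C3-C1 and N8-C6 form, and C3-N5 and C1-C6 drop to single bonds. The labelled atoms bear 0.34 e less charge, whatever its sign, at the transition state than at the reactant end of the path. Take the 7,221 steps computed alike whose labelled atoms bear over 0.10 e less charge, signs aside, at the transition state: in every 100 of them acetonitrile in the conductor-like model lowers the barrier in 31, leaves it about the same in 37 and raises it in 32; this step is among the 37 with about the same barrier; in SMD acetonitrile lowers this step's barrier.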